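Look at the groups around the reacting atoms in `C1(=CCC[C@H]2[C@]([C@@H](C)CC[C@@]21C)(C)Cc1c(O)c(c[c:6]c1OC[CH:9]=[CH2:7])O)C>>[CH2:7][C@@H:9]1[c:6]2cc(c(O)c(C[C@]3([C@@H]4CCC=C([C@@]4(C)CC[C@@H]3C)C)C)c2OC1)O`. C6 is a ring carbon of the arene with an open valence, and the ring carbon next to it carries the ether oxygen. That oxygen is joined through a methylene group to C9, the inner carbon of the allyl group, and C7 is the terminal methylene. Which bonds change? C9-C6 forms, and C7-C9 becomes a single bond, which leaves the open valence on C7 in the product. What happens here is an attack of an aryl radical on an allyl group that makes a five-membered ring.

What would you expect from these structures? The forecaster reasoned that the aryl radical would be very reactive. It reasoned that the new sigma bond should be much stronger than the pi bond it replaces, so the transition state should be early. The forecaster expected the allyl group to have to rotate toward the plane of the arene, and it thought that this would be the main part of the barrier. Losing rotational freedom should add a little in free energy. The forming bond should stay long at the transition state.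

How long are the bonds at the saddle point, then? The optimised structure shows C9-C6 of length 2.32 Å at the transition state and C7-C9 measuring 1.34 Å at the saddle point. The guess of 2.30 Å for C9-C6 proved 0.02 Å too short. For comparison, you have C7-C9 measuring 1.32 Å at the path's reactant end, C7-C9 measuring 1.48 Å at the product end and C9-C6 measuring 1.52 Å at the path's product end.

How high is the climb? Numbers mean gas-phase free energy (low modes after Grimme, 1 atm and 298 K), measured from the minimum on the reactant side. The source of both energies and geometries is a neural network potential named OrbMol v2. The calculation finds a barrier of 2.4 kcal/mol. The blind forecast of 6.5 kcal/mol for the barrier proved 4.1 kcal/mol too high. And where does the step finish? You get a -34.9 kcal/mol reaction energy between the minima at either end. A single initial conformer lies behind the barrier. The potential stands in for ωB97M-V with def2-TZVPD.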